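`Brc1cnc[c:8]([N:3]=[N+:2]=[N-:5])[n:6]1`

A: The azide group sits on C8, joined through N3, with N2 in the middle and N5 at the free end. As drawn, N2 carries the formal positive charge and N5 the formal negative one.

B: Next to C8 in the ring stands N6, a ring nitrogen with no substituent. The other neighbour of N6 is the carbon that bears the bromine.

A: The ring has six atoms, two of them nitrogen, and the two remaining carbons each carry a hydrogen.

B: Write the step out.

A: As drawn, it is `Brc1cnc[c:8]([N:3]=[N+:2]=[N-:5])[n:6]1>>Brc1cnc[c:8]2[n:3][n:2][n:5][n:6]12`.

B: One bond forms, N6-N5, and none is drawn as breaking. The drawn product has a five-membered ring fused to the six-membered one, and it carries no formal charges.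

A: In that product the chain runs C8, N3, N2, N5, N6, and N6 closes it back onto C8. N6 has three neighbours there: C8, N5 and the carbon with the bromine. The two ring hydrogens and the bromine are drawn alike on both sides. The step drawn here, read from left to right, is an azide-tetrazole ring closure.

B: Set the terms for the numbers.

A: The setting, unless another is named: electronic energy, B3LYP-D3(BJ)/def2-SVP, the gas phase, with a barrier measured from the minimum at the reactant end of the path. The bond orders are of Wiberg's kind, in the IAO basis.

B: How far apart do N5 and N6 stand along the path?

A: 4% into the stretch of the path in which the bonds change, the electronic energy at B3LYP-D3(BJ)/def2-SVP in the gas phase stands at 16.4 kcal/mol above the minimum at the reactant end of the path; N6-N5 is 2.39 Å long (bond order 0.10).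

B: What does N6-N5 look like further along?

A: 49% into that stretch the energy stands at 23.8 kcal/mol; N6-N5 is 1.95 Å long (bond order 0.45). The path goes on beyond the point at 49% of that stretch: the energy there is still 16.1 kcal/mol above the minimum at the product end of the path. In the calculation the ring closure carries a reaction energy of 7.7 kcal/mol at B3LYP-D3(BJ)/def2-SVP in the gas phase, in electronic energy, between the minima at the two ends of the path.

B: Where does the transition state lie?

A: The transition state comes at 53% of the stretch of the path in which the bonds change. The path has a single stage.

B: How far has the bond change come there?

A: Judged by how far the bond change has come at the transition state, 41% (under 40% early, over 60% late), the transition state is central; the per cent of the stretch says where it lies on the way, which is another measure.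

B: At which point is N6-N5 midway through its change?

A: N6-N5 reaches half of its change at 61% of the stretch of the path in which the bonds change.

B: How high is the barrier?

A: The calculation gives the ring closure a 23.9 kcal/mol barrier at B3LYP-D3(BJ)/def2-SVP in the gas phase, in electronic energy, above the minimum at the reactant end of the path. Beside it stands a 22.7 kcal/mol barrier at ωB97M-V/def2-TZVP//B3LYP-D3(BJ)/def2-SVP in the gas phase, in electronic energy, above the minimum at the reactant end of the path.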